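A forecaster shown this reaction would think at once of its two opposite charges: `c1([nH]c(=O)c(cn1[C@@H]1C[C@H]([C@H]([OH:8])C1)CO)NC)=O.c1(cc[n+:3]([C:5](C)=O)cc1)N(C)C.CC(C)[C:1]([O-:7])=O>>[C:5](C)([O:8][C@H]1[C@@H](C[C@H](C1)n1cc(c([nH]c1=O)=O)NC)CO)=O.[C:1]([OH:7])(C(C)C)=O.c1c(cc[n:3]c1)N(C)C`. The forecaster was shown the structures, the changing bonds, the method and what was asked, and no number. The change drawn is an acyl transfer from an acyl pyridinium ion to an alcohol, with a carboxylate taking the proton.

In the substrate a five-membered carbocycle bears a hydroxymethyl group and a ring hydroxyl. The ring hydroxyl is O8-H8. The acetyl dimethylaminopyridinium has its formal positive charge on N3, which is bonded to the acetyl carbon C5. The isobutyrate has its formal negative charge on O7. As drawn, O8-C5 and H8-O7 form, while C5-N3 and O8-H8 break.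

The forecaster reasoned that the reactants in the gas phase would be a tightly bound ion pair. In the forecaster's view Coulomb attraction would hold the carboxylate close to the cationic ring. The forecaster argued that this attraction would cost some barrier since the charges would have to reorganise. Three features should help the step: the dimethylamino-stabilised pyridine should be a good leaving group, the acetyl carbon should be strongly electrophilic, and the loss of charge should make the step clearly exothermic. The forecaster concluded with a single figure for the barrier.

The forecaster reasoned that a carboxylate in the gas phase would be a very strong base. The forecaster argued that an alkoxide-like oxygen should be what attacks the acetyl carbon. The proton was therefore expected to be well advanced toward O7 in the transition structure, with O8 only partly bonded to C5. The forecaster pictured H8 past the midpoint on the carboxylate side. O8-H8 should be clearly stretched, and H8-O7 should be somewhat shorter than O8-H8. The forecaster guessed one length for each of these two bonds.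

Structures and energies stem from OrbMol v2 (a neural network potential). The potential approximates ωB97M-V/def2-TZVPD. Every electronic energy includes a correction from a small network taught on like steps at the potential's target DFT level. Barriers are counted from the minimum on the reactant side, as gas-phase electronic energy; at the start of the path the molecules lie together as a single complex. For this step the calculation returns a barrier of 8.5 kcal/mol. The blind forecast of 11.0 kcal/mol for the barrier turned out 2.5 kcal/mol too high. The overall balance of the step stands at a -11.8 kcal/mol reaction energy between the path's two minima, with the products still together as one complex. The start is one located arrangement of the partners, in one conformer, which need not be the lowest.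

The geometry comes next, beginning with the acetyl carbon. The acetyl dimethylaminopyridinium in the reactants has C5-N3 at 1.47 Å at the start of the path, and the optimised saddle point has C5-N3 at 1.53 Å at the transition state. On the side of the substrate oxygen, the saddle point shows O8-C5 measuring 1.93 Å at the saddle point, and the product has O8-C5 at 1.37 Å at the product end.

The bond orders are Wiberg values, computed with GFN2-xTB. Around the acetyl carbon, the saddle point carries O8-C5 with a bond order of 0.35 at the transition state and C5-N3 with a bond order of 0.82. Around the proton, the same structure carries O8-H8 with a bond order of 0.37 and H8-O7 with a bond order of 0.44. Within the carboxylate it has C1-O7 with a bond order of 1.33.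

What remains is the position of the proton. The hydroxyl of the reactants has an O8-H8 separation of 1.01 Å in the path's first minimum, and the saddle point has O8-H8 measuring 1.22 Å at the transition state. The forecast of 1.32 Å for O8-H8 ended up 0.10 Å too long. On the carboxylate side, the product acid has H8-O7 measuring 0.98 Å at the product end of the path, and the saddle point has H8-O7 of length 1.19 Å at the transition state. The forecast of 1.12 Å for H8-O7 was 0.07 Å too short. Zero-point energy is not part of the electronic energies, and a hydrogen moves in this step. Not drawn is a hydrogen bond at the start and at the transition state, from a hydrogen on nitrogen of the substrate that stays on its atom to a carboxylate oxygen of the isobutyrate (one bond from C1). At the end of this path the pyridine has left the carbon; a shallow tetrahedral adduct on the way is not ruled out at the reference level.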